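Which bonds change in the step `C[Si](C)(C)O/[CH:5]=[CH:9]/[CH2:1][O:3][C:2]#[N:8]>>C[Si](C)(C)O[C@@H:5]([CH:9]=[CH2:1])[N:8]=[C:2]=[O:3]`, and how high is its barrier?

C5 carries the trimethylsilyloxy group and one hydrogen, and a double bond joins it to C9. C9 carries one hydrogen and a single bond to C1, a methylene carbon. C1 carries O3, the oxygen of the cyanate group, and O3 is joined to C2, the carbon of the cyano group, whose nitrogen is N8. Read from end to end, the reactant `C[Si](C)(C)O/[CH:5]=[CH:9]/[CH2:1][O:3][C:2]#[N:8]` is a chain of six atoms, C5, C9, C1, O3, C2 and N8, with a carbon-carbon double bond at one end and a carbon-nitrogen triple bond at the other. The silicon and its three methyl groups stay attached through their oxygen to C5 on both sides of the arrow.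

Now the product `[CH2:1]=[CH:9][C@@H:5]([N:8]=[C:2]=[O:3])O[Si](C)(C)C`. C5 still bears the trimethylsilyloxy group and its hydrogen, it also bears N8, and it is a stereocentre as drawn. Beside it stands a vinyl group, made of C9 and C1, with C1 as the methylene end. On N8 sits the isocyanate group, in which C2 is double-bonded to N8 and to O3. Reactant and product are isomers, so no atom enters or leaves.

Reading the two structures against each other gives the answer on the bonds. N8-C5 forms and O3-C1 breaks. Four other bonds change their order as drawn: C2-O3 rises to a double bond, C1-C9 rises to a double bond, N8-C2 drops to a double bond and C9-C5 drops to a single bond. At the saddle point the reacting atoms form a ring of six atoms.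

Energies are electronic, at B3LYP-D3(BJ)/def2-SVP; the barrier is counted from the minimum at the reactant end of the path; each number in a solvent rests on single points at the gas-phase geometries and is set against the gas phase; 0.5 kcal/mol or less counts as about the same. For this rearrangement the calculation gives a barrier of 5.0 kcal/mol in the gas phase. In acetonitrile the conductor-like model lowers the barrier by 2.0 kcal/mol and SMD lowers it by 2.2 kcal/mol. In toluene the conductor-like model lowers the barrier by 1.0 kcal/mol and SMD lowers it by 1.1 kcal/mol. In the conductor-like model the barrier comes out 1.0 kcal/mol lower in acetonitrile than in toluene. Charges are IAO charges. The labelled atoms are C1, C2, O3, C5, N8 and C9, the chain of the reactant as drawn: at them N8-C5 forms, O3-C1 breaks, C2-O3 and C1-C9 each rise to a double bond, N8-C2 drops to a double bond and C9-C5 drops to a single bond. The labelled atoms bear 0.37 e more charge, whatever its sign, at the transition state than at the reactant end of the path. Of every 100 steps computed alike whose labelled atoms bear over 0.10 e more charge, signs aside, at the transition state, acetonitrile in the conductor-like model lowers the barrier in 64, leaves it about the same in 21 and raises it in 15: this step is one of the 64 with the lower barrier; in SMD acetonitrile lowers this step's barrier.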